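Notes to self on the hydrogen shift in benzylcyclopentadiene, `c1ccc(C[C@@H:4]2[CH:3]=[CH:8][CH:1]=[CH:2]2)cc1>>c1ccc(C[C:4]2=[CH:3][CH:8]=[CH:1][CH2:2]2)cc1`.

Start with what the drawing shows. The reactant `[CH:8]1=[CH:3][CH:4](Cc2ccccc2)[CH:2]=[CH:1]1` has a five-membered carbon ring. C4 is its only saturated carbon, and it carries two things besides its ring neighbours: H4 and the benzyl group, meaning a methylene link that ends in a phenyl ring. The ring neighbours of C4 are C3 and C2. Going round from C3, the ring continues through C8 and C1 to C2. The double bonds are drawn at C3-C8 and at C1-C2, so C4 sits between the two ends of a diene.

In the product `[CH:8]1=[CH:1][CH2:2][C:4](Cc2ccccc2)=[CH:3]1` the hydrogen stands on C2, the ring carbon next to C4. The list of changes reads like this. H4-C4 breaks. H4-C2 forms. C4-C3 rises to a double bond, and so does C8-C1. C3-C8 drops to a single bond, and so does C1-C2. The benzyl group stays on C4, which ends up as an unsaturated ring carbon, while C2 becomes the saturated one. The phenyl ring and the methylene link are drawn the same on both sides.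

Questions to carry along the path. How high is the climb? Where in the stretch of bond change does the transition state lie? How do the two bonds to H4 stand relative to each other there? Does everything change in one go or in separate phases?

Two conventions for these notes: by bond order is meant the Wiberg bond order in the IAO basis, and barriers are counted from the minimum at the reactant end of the path; unless something else is named they are given in electronic energy, in the gas phase, at B3LYP-D3(BJ)/def2-SVP.

Now walk the path, watching H4 and its two carbon partners. On the reactant side, at 28% of the stretch of the path in which the bonds change the electronic energy at B3LYP-D3(BJ)/def2-SVP in the gas phase is 18.0 kcal/mol above the minimum at the reactant end of the path, with H4-C2 at 1.58 Å (bond order 0.15), H4-C4 at 1.17 Å (0.71).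

Next thing to find is the top. In the calculation the transition state comes at 51% of the stretch of the path in which the bonds change. As for its character, judged by how far the bond changes have come, the transition state is central. For the two bonds to H4, at the transition state, H4-C4 and H4-C2 are about equally far along. On the question of phases, along the path the bonds change in one stage.

The height of the climb comes out as a 24.8 kcal/mol barrier in electronic energy above the minimum at the reactant end of the path at B3LYP-D3(BJ)/def2-SVP in the gas phase. A single-point energy on the same geometries yields a 25.0 kcal/mol barrier in electronic energy above the minimum at the reactant end of the path at ωB97M-V/def2-TZVP//B3LYP-D3(BJ)/def2-SVP in the gas phase.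

Past the top, look again at the same two distances, now with H4 on the C2 side: at 73% of the stretch of the path in which the bonds change the electronic energy at B3LYP-D3(BJ)/def2-SVP in the gas phase is 17.6 kcal/mol above the minimum at the reactant end of the path, with H4-C2 at 1.17 Å (bond order 0.72), H4-C4 at 1.57 Å (0.16).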